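Look at what is drawn here: `c1ccc(-[c:1]2[cH:4][cH:6]o[cH:5]2)cc1.FC(F)C[CH:8]=[O:2]>>FC(F)C[C@H:8]1[C@H:5]2O[C@H:6]([CH:4]=[C:1]2c2ccccc2)[O:2]1`. You have a furan with a phenyl group on C1 and an aldehyde carrying a difluoroethyl chain. The second reaction uses the same aldehyde, and its furan is `Br[c:1]1[cH:4][cH:6]o[cH:5]1`, with bromine on C1.

Where does the change sit? C1 takes on no new bond itself, but it stands next to C5, and C5 bonds to the carbonyl carbon C8. Two bonds form, C5-C8 and C6-O2, and the ring oxygen ends up bridging C5 and C6.

What should the group on C1 do to the barrier? The forecaster reasoned that positive character would build in the furan fragment and reach C1. It expected bromine to pull electron density away and to leave the furan a poorer nucleophile at C5. It expected the phenyl ring to conjugate with the furan and to spread a cation at C1 over itself. The forecaster concluded that the phenyl member would have the lower barrier, and it guessed a definite size for the gap.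

You need the convention now: unless the sentence names something else, read every energy as electronic energy at ωB97M-V/def2-TZVP on geometries from B3LYP-D3(BJ)/def2-SVP in the gas phase and every barrier as measured from the separated molecules. The blind forecast that the phenyl member would have the lower barrier holds: the barrier in electronic energy above the separated molecules at ωB97M-V/def2-TZVP//B3LYP-D3(BJ)/def2-SVP in the gas phase for the phenyl member, 20.4 kcal/mol, is lower than that for the bromo member, 21.6 kcal/mol. As for the size of the gap, the blind forecast of 2.0 kcal/mol for the gap by which the phenyl member would lie below the other, both barriers taken in electronic energy above the separated molecules at ωB97M-V/def2-TZVP//B3LYP-D3(BJ)/def2-SVP in the gas phase, came out 0.8 kcal/mol too large, which counts as a hit. With the swap on C1, the barrier in electronic energy above the separated molecules at ωB97M-V/def2-TZVP//B3LYP-D3(BJ)/def2-SVP in the gas phase of the phenyl member lies 1.2 kcal/mol below that of the bromo member.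

Now look at each transition state. C5 stands next to C1, and the bond it forms is C5-C8. The other bond to ask about is then C6-O2. How far has each one come? The bond orders are of Wiberg's kind, in the IAO basis, at B3LYP-D3(BJ)/def2-SVP. At the transition state of the phenyl member, C5-C8 is further along than C6-O2, and C5-C8 is further along than C6-O2 at the transition state of the bromo member. Set side by side, the two members are about the same in the mean share of their change in bond order that the two forming bonds have made, the share of its change in bond order that C5-C8 has made, the share of its change in bond order that C6-O2 has made and the synchronicity, all at the transition state.

What about the position on the path? The transition state is central in both members. And where does the step end? In the calculation, the reaction energy in electronic energy between the separate, relaxed molecules of the two sides at ωB97M-V/def2-TZVP//B3LYP-D3(BJ)/def2-SVP in the gas phase for the bromo member, -3.1 kcal/mol, and that for the phenyl member, -3.1 kcal/mol, are about the same.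

How far does the effect hang on the method? As computed, the barrier in electronic energy above the separated molecules at B3LYP-D3(BJ)/def2-SVP in the gas phase for the bromo member, 19.8 kcal/mol, is higher than that for the phenyl member, 18.3 kcal/mol.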